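Question: for the cycloaddition `C[C:1]1=[CH:2]C[CH:6]=[CH:8]1.O=C[C:7](F)=[CH2:9]>>C[C:1]1=[CH:8][C@H:6]2C[C@@H:2]1[CH2:9][C@@:7]2(F)C=O`, what is meant by "the barrier", and how does its value depend on the kind of energy quoted?

Answer. The diene `C[C:1]1=[CH:2]C[CH:6]=[CH:8]1` is a five-membered carbocycle with a methyl group on C1; its reacting ends C2 and C6 each carry one hydrogen and are both joined to the ring methylene. The other reactant, `[CH2:9]=[C:7](F)C=O`, has an unsubstituted methylene end, C9, while C7 bears both a fluorine atom and the aldehyde group. C2-C9 forms and C6-C7 forms. C2-C1, C8-C6 and C9-C7 each drop to a single bond, and C1-C8 rises to a double bond. At the transition state the reacting atoms form a ring of six atoms, in the endo arrangement, with the aldehyde carbonyl group s-cis to the reacting C9-C7 double bond. The product `C[C:1]1=[CH:8][C@H:6]2C[C@@H:2]1[CH2:9][C@@:7]2(F)C=O` is bicyclic, with fluorine and the aldehyde group on the same ring carbon, C7.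

How high does this one saddle point lie, and which number is quoted for it? A convention comes before any value: energies are given in electronic energy at ωB97M-V/def2-TZVP//B3LYP-D3(BJ)/def2-SVP in the gas phase, unless something else is named, and a barrier is counted from the separated molecules.

On that footing the calculation finds an 11.7 kcal/mol barrier in electronic energy above the separated molecules at ωB97M-V/def2-TZVP//B3LYP-D3(BJ)/def2-SVP in the gas phase. What does each further kind of energy do to it? For the vibrational ground level, going from electronic energy to electronic energy with zero-point energy at B3LYP-D3(BJ)/def2-SVP in the gas phase raises the barrier, counted from the separated molecules, by 1.8 kcal/mol, and the result is a 13.5 kcal/mol barrier in electronic energy with zero-point energy above the separated molecules at ωB97M-V/def2-TZVP//B3LYP-D3(BJ)/def2-SVP in the gas phase. With thermal terms included, the computed value is a 12.9 kcal/mol barrier in enthalpy above the separated molecules at ωB97M-V/def2-TZVP//B3LYP-D3(BJ)/def2-SVP in the gas phase.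

The free energy of activation is the difference in free energy between the transition state and the chosen starting point, and it is the quantity that enters the rate constant in transition state theory.

For this step, going from electronic energy to free energy (harmonic, 1 atm) at B3LYP-D3(BJ)/def2-SVP in the gas phase raises the barrier, counted from the separated molecules, by 14.8 kcal/mol. The saddle point then stands as a 26.6 kcal/mol barrier in free energy (harmonic, 1 atm) above the separated molecules at ωB97M-V/def2-TZVP//B3LYP-D3(BJ)/def2-SVP in the gas phase. How are the softest vibrations handled? With the alternative treatment the calculation yields a 26.9 kcal/mol barrier in free energy (low modes after Grimme, 1 atm) above the separated molecules at ωB97M-V/def2-TZVP//B3LYP-D3(BJ)/def2-SVP in the gas phase. Which standard state applies? Changing it while keeping the harmonic treatment leads to a 24.7 kcal/mol barrier in free energy (harmonic, 1 M) above the separated molecules at ωB97M-V/def2-TZVP//B3LYP-D3(BJ)/def2-SVP in the gas phase. With both choices changed, the same saddle point is quoted as a 25.0 kcal/mol barrier in free energy (low modes after Grimme, 1 M) above the separated molecules at ωB97M-V/def2-TZVP//B3LYP-D3(BJ)/def2-SVP in the gas phase.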